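Which bonds have to be made and broken in `O=[N+]([O-])[C:2](=[CH2:3])[CH2:8][CH2:5][C:4]([N+](=O)[O-])=[CH2:9]>>O=[N+]([O-])[C:2]([CH2:3][CH2:9][C:4]([N+](=O)[O-])=[CH2:5])=[CH2:8]`? C3-C9 forms, and C8-C5 breaks.

The step drawn here, read from left to right, is a Cope rearrangement.

What is the molecule on the left? It is an open chain of six carbons, written `C=C(CCC(=C)[N+](=O)[O-])[N+](=O)[O-]`. Along the chain the atoms run C3, C2, C8, C5, C4, C9. C3 is a methylene end joined to C2 by a double bond, and C9 is a methylene end joined to C4 by a double bond. C8 and C5 are the two methylene carbons in the middle of the chain, and the single bond between them is the one that breaks.

What is the molecule on the right? Its plain structure, `C=C(CCC(=C)[N+](=O)[O-])[N+](=O)[O-]`, is written exactly as the one on the left, and the labels alone tell the two apart. The chain now runs C8, C2, C3, C9, C4, C5. C8 and C5 are now the methylene ends, C3 and C9 are the two methylene carbons in the middle, and the new bond C3-C9 joins them.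

What happens to the other bonds of the chain? C3-C2 drops to a single bond, and so does C4-C9. C2-C8 rises to a double bond, and so does C5-C4. Each double bond of the chain thus shifts by one position, and no hydrogen passes from one carbon to another.

What does the step bear at its reacting atoms? A nitro group sits on C2 and a second nitro group sits on C4, and both stay on these atoms from left to right. Each is drawn with a positively charged nitrogen, one doubly bonded oxygen and one negatively charged oxygen. C3, C5, C8 and C9 bear hydrogens and no other group. Each end of C3-C9 and each end of C8-C5 is therefore one atom away from a carbon with a nitro group.

What shape do the reacting atoms take at the saddle point? There they form a ring of six atoms, lying roughly as in the boat form of cyclohexane.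

How far a bond has come means the share that it has made of its change in Wiberg bond order between the path's two ends; energies are electronic, at B3LYP-D3(BJ)/def2-SVP, in the gas phase, counted from the minimum at the reactant end of the path.

37.0 kcal/mol up to the saddle point, 0.0 kcal/mol from end to end of the path.

The saddle point has C3-C9 at 2.08 Å (bond order 0.47) and C8-C5 at 2.08 Å (bond order 0.47).

The 509 steps of its class, computed alike, have a median of 49% for how far the two forming and breaking bonds have come at the saddle point, and eight of ten lie between 47% and 53%; here it is 50% on the mean: this step lies inside that span.

These steps split at their median reaction energy, -2.0 kcal/mol: the half with the lower reaction energies has its saddle points at a median of 48%, the other half at 50%: in this class the bonds have come less far at the saddle points of the steps with the lower reaction energies; this step is of the half with the higher reaction energies.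

Beside two other classes computed alike, from the most downhill on, each with its median reaction energy and the median of how far the bonds have come at its saddle points: 292 steps of the kind a 1,3-dipolar cycloaddition of a nitrile imine to an alkene: -56.1 kcal/mol, 23%; 32 steps of the kind a 1,3-dipolar cycloaddition of a nitrone to a thiocarbonyl group: -15.2 kcal/mol, 34%; this step's own class, 509 steps: -2.0 kcal/mol, 49%.

Within 4 points of the median of this step's class: there lie eight of ten or more of its steps, and so much a next step of the class has to allow for; less far the lower that next step's reaction energy.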